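`C[C:5]1(C)[C:6](N)=[CH:1][C:4]1(N)N`

Today's case is a chain of two computed steps, and you begin where the drawing changes. In step 1 C4-C5 breaks. What does that leave behind? To answer, look at the starting molecule, `CC1(C)C(N)=CC1(N)N`. It is a four-membered carbon ring. Read round it with the labels, `C[C:5]1(C)[C:6](N)=[CH:1][C:4]1(N)N`. C5 carries two methyl groups, C6 carries one amino group, C1 carries a hydrogen, and C4 carries two amino groups. C6 and C1 share the double bond of the ring, and C4 is bonded to both C1 and C5.

With C4-C5 broken, the ring is open, and the four carbons stand in a row: C5, C6, C1, C4. What do the three bonds of that row do? The drawn product tells you. C6-C5 rises to a double bond, C6-C1 drops to a single bond, and C4-C1 rises to a double bond. The molecule you get is `C[C:5](C)=[C:6](N)[CH:1]=[C:4](N)N`, an open chain with two double bonds and a single bond between them. The groups are where the labels put them: the methyl groups on C5, the lone amino group on C6, the hydrogen on C1, the two amino groups on C4.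

Now the middle picture of this step. At the saddle point the reacting atoms form a ring of four atoms. You need to know what the numbers mean: the bond orders are of Wiberg's kind, in the IAO basis and the charges are IAO charges, at B3LYP-D3(BJ)/def2-SVP on the data set's geometries. How much bond is there between the two carbons that part? The calculation finds C4-C5 with a bond order of 0.40 at the saddle point of step 1, and the optimised structure has a C4-C5 distance of 2.24 Å. And the three bonds that only change their order? There the ring shows C6-C5 with a bond order of 1.21, C6-C1 with a bond order of 1.50 and C4-C1 with a bond order of 1.16.

Labels run through the whole chain; which of several like atoms carries a label into the next step is our convention and no finding.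

Now the second step, which has the open chain `C[C:5](C)=[C:6](N)[CH:1]=[C:4](N)N` as its reactant. In step 2 C6-C4 and C5-C1 form. What do two new bonds do to a chain of four carbons? C6-C4 forms between an inner carbon of the chain and an end carbon; C5-C1 forms between the other inner carbon and the other end. Each new bond closes a ring with the two chain bonds it spans. C6, C1 and C4 make one ring; C5, C6 and C1 make the other. The product, `C[C:5]1(C)[CH:1]2[C:4](N)(N)[C:6]21N`, has two three-membered rings that share one bond. The bond they share joins C6 and C1, and it is drawn single in reactant and product alike. What of the two double bonds? C6-C5 drops to a single bond, and C4-C1 drops to a single bond. With labels the product is `C[C:5]1(C)[CH:1]2[C:6]1(N)[C:4]2(N)N`. In it C1 is bonded to C5, C6 and C4 and bears its hydrogen, and C6 is bonded to C5, C1 and C4 and bears its amino group.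

How close are the two pairs of carbons at the saddle point? The geometry shows C6-C4 at 1.59 Å and C5-C1 at 2.19 Å at the saddle point of step 2. And in bond order? You find C6-C4 with a bond order of 0.79 and C5-C1 with a bond order of 0.52. The three bonds of the former chain come out as C6-C5 with a bond order of 1.20, C6-C1 with a bond order of 0.84 and C4-C1 with a bond order of 1.07.

From the first structure to the last, by the labels: C6-C4 and C5-C1 are there at the end and were not at the start; C4-C5 was there at the start and is not at the end.

That is the chemistry, as three drawings and two saddle points. What is open? How high does each saddle point stand? Where does the last structure lie against the starting one? And from the open chain, which direction asks for the smaller climb?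

At B3LYP-D3/TZVP in the gas phase, all energies are electronic energies, without zero-point or thermal corrections; a barrier counts from the molecule before its step, optimised on its own. The energies are the RGD1 data set's own, at B3LYP-D3/TZVP; the set tied each saddle point to its reaction by a trained classifier and reports no path followed from any of them at a DFT level; bond orders and charges are ours, at B3LYP-D3(BJ)/def2-SVP on its geometries. The data set lists step 1 in the opposite direction: there the side told here as the reactant is listed as the product, and the barrier told here is counted from the data set's own energies of the saddle point and of that side.

The numbers do not say that a molecule would take this road: the data set holds each step as an entry of its own, and the joining is ours: one entry's product is the next entry's reactant, and its energies in the two entries agree within 0.05 kcal/mol. In kcal/mol, with the starting molecule at zero: step 1 climbs 19.8 to 19.8 and ends at -21.3; step 2 climbs 84.9 to 63.6 and ends at 25.1.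

How is a height in that block made? The product of step 1 lies 21.3 kcal/mol below the starting molecule; step 2's barrier is 84.9 kcal/mol; so its saddle point lies 63.6 kcal/mol above the starting molecule. Which point stands on top? The highest point of this chain is the saddle point of step 2, 63.6 kcal/mol above the starting molecule. A rise may be counted from any point to a saddle point that comes behind it, and here the largest rise from a point of this chain to a later saddle point is 84.9 kcal/mol, from the product of step 1 to the saddle point of step 2. And the last structure? This chain ends 25.1 kcal/mol above the starting molecule. Now stand on the open chain and look both ways: from the product of step 1 the way back is lower than the way on: 41.1 kcal/mol back over step 1's saddle point, 84.9 kcal/mol on over step 2's. That brings you to the closing comparison of the two steps: step 2 has the largest barrier, 84.9 kcal/mol, which is also the largest rise to any later saddle point: judged by electronic energy, it is the slowest step of this chain.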